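A: Read the reactant `C#C/[C:5](=[N:9]/[CH3:3])[N:1](C)C` as drawn. C5 carries three things: an ethynyl group, a double bond to the imine nitrogen N9, and a single bond to the amino nitrogen N1. N9 bears the methyl carbon C3, and N1 bears two further methyl groups.

B: And the products?

A: They are `C#C[C:5]#[N:9]` and `C[N:1](C)[CH3:3]`. C3 is bonded to N1 there, and C5 and N9 make up a cyano group next to the ethynyl group.

B: Which bonds change, then?

A: C3-N1 forms. C3-N9 breaks, and N1-C5 breaks. In the drawing C5-N9 goes from a double bond to a triple bond. The four reacting atoms, N9, C3, N1 and C5, form a ring of four atoms at the transition state.

B: What would one expect of that ring from the structures alone?

A: The forecaster reasoned that a methyl carbon has neither a lone pair nor a pi system with which to bind both nitrogens at once. It reasoned that the methyl group would have to take a roughly planar, five-coordinate arrangement between them. The forecaster expected the barrier to be high for that reason. It thought that the ethynyl group and the two methyl groups on N1 would help only slightly.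

B: And the geometry?

A: The forecaster thought that the methyl transfer would carry the largest share of the reorganisation, so it expected C3-N9 to be strongly stretched. It reasoned that N1-C5 would be partly double in the reactant through conjugation with the imine. The forecaster expected N1-C5 to be stretched as well, with noticeable bonding left. It guessed that C3-N9 would have lost the greater fraction of its bond order.

B: What does the saddle point look like?

A: The calculation gives lengths of 2.09 Å for C3-N1 and 2.25 Å for C3-N9 and 1.49 Å for N1-C5 at the transition state.

B: On the breaking bond to the methyl group?

A: The forecast of 2.05 Å for C3-N9 was 0.20 Å too short.

B: On the bond from C5 to the amine nitrogen?

A: The forecast of 1.85 Å for N1-C5 was 0.36 Å too long.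

B: Lengths are one scale. What do you use for how far a bond has come?

A: For that, charges are IAO charges and bond orders are Wiberg bond orders in the IAO basis, at B3LYP-D3(BJ)/def2-SVP on the data set's geometries. The calculation finds that the bond order of C3-N9 at the transition state, 0.44, is smaller than that of N1-C5, 0.85. On the shares of change: C3-N9 stands at 57% of its change in bond order at the transition state, and N1-C5 stands at 12% of its change in bond order.

B: The verdict on those two breaking bonds?

A: The blind forecast that C3-N9 would be further along than N1-C5 at the transition state holds: at the transition state, C3-N9 is further along than N1-C5.

B: The forming bond?

A: The calculation gives a C3-N1 bond order of 0.44 at the transition state, and C3-N1 stands at 42% of its change in bond order. Also, C3-N1 is further along than N1-C5 at the transition state.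

B: What of the bond that is drawn triple in the product?

A: The calculation gives a C5-N9 bond order of 2.00 at the transition state.

B: Where does the saddle point stand overall?

A: By the calculation, on average the three forming and breaking bonds stand at 37% of their change in bond order, and the saddle point is early.

B: Now the energies. What is the convention?

A: Here, unless something else is named, an energy here is an electronic energy at B3LYP-D3/TZVP in the gas phase, and a barrier is counted from the reactant as the data set optimised it on its own. The RGD1 data set gives the energies, at B3LYP-D3/TZVP; ours, on the set's geometries, are the bond orders and charges, at B3LYP-D3(BJ)/def2-SVP; the set assigned the saddle point to this reaction with a trained classifier, and it reports no path followed from it at a DFT level.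

B: How high is the barrier?

A: The calculation gives a 76.0 kcal/mol barrier in electronic energy at B3LYP-D3/TZVP in the gas phase (above the reactant as the data set optimised it on its own).

B: And against the forecast?

A: The blind forecast of 58.0 kcal/mol for the barrier in electronic energy at B3LYP-D3/TZVP in the gas phase (above the reactant as the data set optimised it on its own) was 18.0 kcal/mol too low.

B: How do the two sides compare?

A: The calculation gives a reaction energy in electronic energy at B3LYP-D3/TZVP in the gas phase (between the molecules of the two sides, each as the data set optimised it on its own) that comes to 4.7 kcal/mol.

B: And the way back?

A: For the back reaction the calculation gives a reverse barrier of 71.3 kcal/mol in electronic energy at B3LYP-D3/TZVP in the gas phase (above the separate products, each as the data set optimised it on its own).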